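Read the drawn structures from the reacting atoms outward: `[O-][S@+](Cc1cs[c:7]([Cl:3])n1)C(c1ccccc1)c1ccccc1.c1cc[n-:5]c1>>[O-][S@+](Cc1cs[c:7](-[n:5]2cccc2)n1)C(c1ccccc1)c1ccccc1.[Cl-:3]`. The substrate's ring is five-membered, with one sulfur and one nitrogen. C7 lies between these two ring atoms and bears Cl3. The ring carbon on the other side of that nitrogen carries a methylene group, which links the ring to the sulfinyl sulfur, and that sulfur bears a carbon with two phenyl rings. The pyrrolide is a five-membered ring as well. Its N5 carries the formal negative charge. C7-N5 forms and C7-Cl3 breaks.

This is an attack of an anionic nucleophile on an aromatic carbon that bears a halogen.

What should the groups mean for the barrier? The forecaster reasoned that the pyrrolide spreads its charge into its own ring and should be a weak nucleophile. It expected the anion to cling to acidic hydrogens near the sulfur group in the reactants. It reasoned that part of this binding must be given up to reach C7, which should raise the barrier.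

How should the two bonds look at the transition state? The forecaster expected close approach of N5 to C7, since a weak nucleophile should need it to push charge into the ring. It also expected C7-Cl3 to be stretched there, since chloride should depart easily once C7 is pyramidalised.

Now for the transition state itself, where bond orders (Wiberg) and charges are from GFN2-xTB. The calculation has C7-Cl3 at 1.72 Å at the reactant end of the path, and the saddle point shows 2.06 Å for C7-N5 and 1.75 Å for C7-Cl3 at the transition state. The forecast of 1.85 Å for C7-N5 proved 0.21 Å too short. The forecast of 2.10 Å for C7-Cl3 proved 0.35 Å too long. The two bonds there carry a bond order of 0.34 for C7-N5 and a bond order of 0.95 for C7-Cl3.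

Which partner gives electrons? The pyrrolide has given up charge at the transition state, and the substrate has taken up charge at the transition state.

How high is the climb? The scale is gas-phase free energy (298 K, 1 atm, low modes after Grimme), and a barrier counts from the complex of the two partners, save where noted. Geometries and energies were computed with OrbMol v2, a neural network potential. The step needs a barrier of 8.7 kcal/mol. The blind forecast of 17.0 kcal/mol for the barrier proved 8.3 kcal/mol too high. Only one starting conformer was followed.

Where does the step finish? The product side comes out with a reaction energy of -28.8 kcal/mol between the minima at the two ends of the path, where the products lie together as one complex. The potential was fitted to reproduce ωB97M-V/def2-TZVPD. The energy of the saddle point was lowered by three tenths of a kcal/mol, a correction fitted to DFT on steps of this kind.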